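The hydrogen member is `[CH:7]#[N+:6][CH2-:3].C[N:5]=[CH2:8]>>C[N:5]1[CH2:3][N:6]=[CH:7][CH2:8]1`, the 4-fluorophenyl member `Fc1ccc([C:7]#[N+:6][CH2-:3])cc1.C[N:5]=[CH2:8]>>C[N:5]1[CH2:3][N:6]=[C:7](c2ccc(F)cc2)[CH2:8]1`. Taken from left to right as drawn, each of the two reactions is a 1,3-dipolar cycloaddition of a nitrile ylide to an imine.

The single change between the two reactions stands on C7: a hydrogen atom in the hydrogen member, a 4-fluorophenyl group in the 4-fluorophenyl member. On the left-hand side of each reaction stand two molecules. One is the nitrile ylide, a chain of C7, N6 and C3 with a triple bond at C7, a formal positive charge on N6 and a formal negative charge on C3. The other is the same imine in both members, with a double bond between N5 and C8. The right-hand side of each reaction is one uncharged molecule with a five-membered ring. That ring consists of N5, C3, N6, C7 and C8. Two bonds are new on this side: C7-C8 forms, and C3-N5 forms. C8-N5 drops to a single bond, the triple bond of the chain stands as a double bond, and the formal charges are gone; no two atoms bonded on the left are unbonded on the right. The changed group sits directly on C7, an atom whose bonds change, on both sides of each reaction. The fluorine stands further off, on the benzene ring, para to C7.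

Neither kind of energy has structures of its own: structures and harmonic frequencies are those of B3LYP-D3(BJ)/def2-SVP; one definition serves both members: right-hand side less left-hand side, taken between the separate, relaxed molecules of the two sides; the reaction energies compared come from the single level B3LYP-D3(BJ)/def2-SVP, for the gas phase; reaction energies are ranked with their signs, the more negative being the lower, and not ranked at 1.0 kcal/mol or less apart; in the free energies the temperature is 298.15 K and each molecule is an ideal gas at 1 atm; both reactions join two molecules into one; the entropy lost with the free motion of two molecules enters only the free energy, with a plus sign.

The hydrogen member has a reaction energy of -62.7 kcal/mol in electronic energy, the 4-fluorophenyl member one of -64.6 kcal/mol: a difference of 1.9 kcal/mol, and the 4-fluorophenyl member lies lower.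

For the reaction energy in free energy the calculation returns -44.1 kcal/mol for the hydrogen member and -45.5 kcal/mol for the 4-fluorophenyl member; the 4-fluorophenyl member's reaction energy is the lower of the two, by 1.4 kcal/mol.

Subtracting the hydrogen member's reaction energy from the 4-fluorophenyl member's gives the energy of a formal exchange: the 4-fluorophenyl member's reaction forwards, the hydrogen member's backwards.

As the kind of energy changes, the hydrogen member's reaction energy shifts by +18.6 kcal/mol, the 4-fluorophenyl member's by +19.1 kcal/mol; that takes the difference from -1.9 kcal/mol to -1.4 kcal/mol: a change of 0.5 kcal/mol.

Within the class (41 counted pairs from 41 reactions), one reaction energy shifts by 19.2 kcal/mol and a pair's difference by 0.3 kcal/mol (median sizes); in eight pairs out of ten the difference changes by 0.5 kcal/mol at most; ranking is possible in electronic energy for 35 pairs: in free energy the ranking comes out the same in 32, opposite in none, too close to call in 3; this pair is one of the pairs counted for the class.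

For one more pair from the class, the difference in free energy can be put equal to the one in electronic energy, a rule that is off by 0.5 kcal/mol or less eight times out of ten; the ranking is kept in 32 of 35 ranked pairs; single reaction energies are shifted at least twice as much, 19.2 kcal/mol against 0.3 kcal/mol in the median; what is measured is the change of the kind of energy, not the error of the harmonic treatment.

Held against that rule, this pair's difference changes by 0.5 kcal/mol, within the rule's 0.5 kcal/mol; the ranking is the same both times: the 4-fluorophenyl member lies lower in electronic energy and in free energy.

How often such an estimate holds was counted on some computed cases of the class; for further cases it may hold less often.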